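Let us start at the board with the groups on the reacting atoms. Here is the step as drawn: `CC(=O)Oc1cccc([C:4]#[N+:6][S-:2])c1.Cl[C:9]#[CH:7]>>CC(=O)Oc1cccc(-[c:4]2[n:6][s:2][c:9](Cl)[cH:7]2)c1`. On the left we have a benzene ring with two substituents in a meta relation. One is an ester group, bonded to the ring through its oxygen, and the carbonyl carbon of that ester carries a methyl group. The other substituent begins at C4, which is bonded to the ring and joined by a triple bond to N6. N6 carries a formal positive charge and is bonded to S2, the end atom, which carries a formal negative charge. So C4 and S2 stand at the two ends of a three-atom chain, with N6 between them. In the other molecule, C9 bears the chlorine, C7 bears the hydrogen, and a triple bond joins the two.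

Two new bonds form: C4-C7 and S2-C9. The product has a five-membered ring. The atoms C4, N6, S2, C9 and C7 make up that ring, and C4-N6 and C7-C9, both drawn triple on the left, stand inside it on the right. The chlorine stays on C9, next to S2, and the hydrogen stays on C7, next to C4. The benzene ring with its ester group stays on C4.

As drawn, from left to right, this step is a 1,3-dipolar cycloaddition of a nitrile sulfide to an alkyne. The path has a single stage. We fix our terms now. Unless something else is named, an energy here is an electronic energy at B3LYP-D3(BJ)/def2-SVP in the gas phase, and a barrier is counted from the complex of the two partners. The charges are IAO charges and the bond orders are of Wiberg's kind, in the IAO basis.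

We put our eyes on C4-C7 and S2-C9. In the calculation, 1% into the stretch of the path in which the bonds change, the electronic energy at B3LYP-D3(BJ)/def2-SVP in the gas phase stands at 11.8 kcal/mol above the complex of the two partners; C4-C7 is 2.59 Å long (bond order 0.06), S2-C9 is 2.98 Å long (0.07).

Where, along the changes in C4-C7 and S2-C9, does the transition state lie? The transition state lies at 22% of the stretch of the path in which the bonds change. Judged by how far the bond changes have come, the transition state is early.

How high is the barrier for forming C4-C7 and S2-C9? The computed climb comes out as a 15.7 kcal/mol barrier in electronic energy above the complex of the two partners at B3LYP-D3(BJ)/def2-SVP in the gas phase. Beside it stands a 17.6 kcal/mol barrier in electronic energy above the complex of the two partners at ωB97M-V/def2-TZVP//B3LYP-D3(BJ)/def2-SVP in the gas phase.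

We go on along the path and look again at C4-C7 and S2-C9. On the computed path, 25% into the stretch of the path in which the bonds change, the electronic energy at B3LYP-D3(BJ)/def2-SVP in the gas phase stands at 15.5 kcal/mol above the complex of the two partners; C4-C7 is 2.27 Å long (bond order 0.27), S2-C9 is 2.74 Å long (0.24).

At 25% of that stretch the path is not yet at its end: the energy there lies 92.3 kcal/mol above the minimum at the product end of the path. The calculation gives a reaction energy in electronic energy between the minima at the two ends of the path at B3LYP-D3(BJ)/def2-SVP in the gas phase that comes to -76.8 kcal/mol.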